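Start with what is drawn, the one thing nobody has to take on trust. Both `CCC[NH:9][C:2]([CH3:8])=O` and `[CH3:8][C:2](=O)[NH:9]C=O` carry on N9 one hydrogen, H9, and an acetyl group whose carbonyl carbon is C2 and whose methyl carbon is C8. N9 also bears the group that varies: propyl in the first molecule, formyl in the second. The one change therefore sits directly on a reacting atom. In both members C8-H9 forms, N9-H9 breaks and C2-C8 breaks, with a ring of four reacting atoms at the transition state. Methane leaves, and `CCCN=C=O` or `O=C=NC=O` stays behind.

What might a group on N9 do to the barrier? The forecaster pictured negative charge on N9 and on C8 in the transition state. It reasoned that a formyl group would delocalize that charge and let N9 surrender H9 more readily. It argued that a lone pair shared between two carbonyls would have less stabilization to sacrifice. It thought that propyl would help the push toward C2, but it judged that penalty on the formyl side small. The forecaster concluded that the formyl member would have the lower barrier, and it guessed a figure for the gap.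

Energies are given in electronic energy at ωB97M-V/def2-TZVP//B3LYP-D3(BJ)/def2-SVP in the gas phase, unless something else is named, and a barrier is counted from the minimum at the reactant end of the path. On the direction of the effect, the blind forecast that the formyl member would have the lower barrier does not hold: the barrier in electronic energy above the minimum at the reactant end of the path at ωB97M-V/def2-TZVP//B3LYP-D3(BJ)/def2-SVP in the gas phase for the formyl member, 88.9 kcal/mol, is higher than that for the propyl member, 85.4 kcal/mol. The blind forecast of 3.0 kcal/mol for the gap by which the formyl member would lie below the other, both barriers taken in electronic energy above the minimum at the reactant end of the path at ωB97M-V/def2-TZVP//B3LYP-D3(BJ)/def2-SVP in the gas phase, came out 6.5 kcal/mol too large. In the calculation, the barrier in electronic energy above the minimum at the reactant end of the path at ωB97M-V/def2-TZVP//B3LYP-D3(BJ)/def2-SVP in the gas phase of the formyl member lies 3.5 kcal/mol above that of the propyl member.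

What do the two transition states look like, bond by bond? Bond orders are Wiberg bond orders in the IAO basis and charges are IAO charges, at B3LYP-D3(BJ)/def2-SVP. The changed group sits on N9. The bond to ask about is N9-H9. How does it stand against the other bonds that change? N9-H9 and C2-C8 are about equally far along at the transition state of the propyl member. For the formyl member the comparison on hand is with the forming bond: at the transition state of the formyl member, N9-H9 is further along than C8-H9.

Where on the path do the saddle points stand? The transition state is central in both members. Do the bond changes and charges at those points set the members apart? The two members are about the same in the mean share of their change in bond order that the three forming and breaking bonds have made, the charge on H9, the charge on N9, the charge on C2, the charge on C8 and the synchronicity, all at the transition state.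

Where does the step end? The reaction energy in electronic energy between the minima at the two ends of the path at ωB97M-V/def2-TZVP//B3LYP-D3(BJ)/def2-SVP in the gas phase for the propyl member, 15.4 kcal/mol, is lower than that for the formyl member, 21.5 kcal/mol.

How much of the effect hangs on the method? The calculation gives a barrier for the propyl member of 83.2 kcal/mol in electronic energy above the minimum at the reactant end of the path at B3LYP-D3(BJ)/def2-SVP in the gas phase. Beside it stands a barrier for the formyl member of 87.2 kcal/mol in electronic energy above the minimum at the reactant end of the path at B3LYP-D3(BJ)/def2-SVP in the gas phase.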